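`C[N+:5](C)([O-:6])[CH2:3][C:1]#[C:4]C1CCCC1>>C[N:5](C)[O:6][C:4](C1CCCC1)=[C:1]=[CH2:3]`

`COC(OC)[C:4]#[C:1][CH2:3][N+:5](C)(C)[O-:6]>>COC(OC)[C:4](=[C:1]=[CH2:3])[O:6][N:5](C)C`

The two reactions shown share their class: either one, taken from left to right as drawn, is a [2,3] shift of propargylamine N-oxides to O-allenyl hydroxylamines.

The cyclopentyl member and the dimethoxymethyl member share one reacting core, drawn the same way in both. On the left-hand side of each stands a neutral molecule carrying two formal charges: N5 bears two methyl groups and the positive charge, O6 sits on N5 with the negative charge, and the methylene carbon C3 links N5 to the triple bond between C1 and C4. On the right-hand side of each stands an uncharged allene, with C3 as its methylene end, C1 as its middle carbon and C4 as its substituted end, and with the dimethylamino group attached to C4 through O6. The new bond is C4-O6, and C3-N5 is gone. C1-C3 rises to a double bond, and C4-C1, triple on the left, is double on the right. The one changed group is the substituent on C4. In the cyclopentyl member it is a five-membered carbon ring, attached by one ring carbon; in the dimethoxymethyl member it is one carbon bearing two methoxy groups and a hydrogen. On both sides of each reaction this group sits directly on C4, an atom whose bonds change.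

The structures of reactants and products were optimised once, at B3LYP-D3(BJ)/def2-SVP, and both levels use them; two reaction energies within 1.0 kcal/mol of each other are too close to call; otherwise the more negative one is named as the lower; the four reaction energies are electronic energies, computed for the gas phase; both reaction energies are defined alike: the difference between the reactant and the product, each at its lowest located minimum, with the left-hand side subtracted.

At M06-2X/def2-TZVP the cyclopentyl member shows a reaction energy of -11.1 kcal/mol, the dimethoxymethyl member one of -14.5 kcal/mol; the two differ by 3.4 kcal/mol, with the dimethoxymethyl member the lower.

At ωB97M-V/def2-TZVP, -13.4 kcal/mol is computed as the reaction energy of the cyclopentyl member, -16.3 kcal/mol as that of the dimethoxymethyl member: the dimethoxymethyl member is lower in reaction energy by 2.9 kcal/mol.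

The difference, the dimethoxymethyl member's reaction energy less the cyclopentyl member's, is what a formal exchange would cost or give: the dimethoxymethyl member's reaction forwards together with the cyclopentyl member's backwards.

On going from M06-2X/def2-TZVP to ωB97M-V/def2-TZVP the reaction energy of the cyclopentyl member shifts by -2.3 kcal/mol, the one of the dimethoxymethyl member by -1.8 kcal/mol; that takes the difference from -3.4 kcal/mol to -2.9 kcal/mol: a change of 0.5 kcal/mol.

The count for this class covers 46 pairs built from 36 reactions: 0.1 kcal/mol is the median size of a difference's change, 1.0 kcal/mol that of a reaction energy's shift; in eight pairs out of ten the change is 0.3 kcal/mol or less; ranking is possible at M06-2X/def2-TZVP for 22 pairs: at ωB97M-V/def2-TZVP the ranking comes out the same in 21, opposite in none, too close to call in 1; this pair is one of the pairs counted for the class.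

For one more pair from the class, no correction is applied: the difference at M06-2X/def2-TZVP is taken over at ωB97M-V/def2-TZVP, and eight times out of ten that misses by 0.3 kcal/mol or less; the ranking is kept in 21 of 22 ranked pairs; for a single reaction energy the median shift is 1.0 kcal/mol: at least twice a difference's 0.1 kcal/mol; whether either level is right in itself, these counts do not say.

The rule, applied to this pair, misses by 0.5 kcal/mol, outside the 0.3 kcal/mol allowed; and the dimethoxymethyl member keeps the lower reaction energy from M06-2X/def2-TZVP to ωB97M-V/def2-TZVP.

How often such an estimate holds was counted on some computed cases of the class; for further cases it may hold less often.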